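A: Take `COc1ccc(/C=C2\c3cc(OC)c(OC)c(OC)c3CC[C@@H]2[OH:9])cc1C#N.CC(C)[C:7](=O)[n+:4]1ccc(N2CCCC2)cc1.C[C:2](=O)[O-:3]>>COc1ccc(/C=C2\c3cc(OC)c(OC)c(OC)c3CC[C@@H]2[O:9][C:7](=O)C(C)C)cc1C#N.C[C:2](=O)[OH:3].c1c[n:4]ccc1N1CCCC1` as drawn. In the substrate, O9 carries H9 and sits on a ring carbon, next to the ring carbon that bears the exocyclic double bond. In the isobutyryl pyrrolidinopyridinium, the carbonyl carbon C7 carries an isopropyl group and is joined to N4, the ring nitrogen with the formal positive charge. The pyrrolidine ring stands on the pyridinium ring, opposite N4. In the acetate, the charged oxygen O3 sits on C2, which also bears a methyl group and the second oxygen.

B: Which bonds have to change?

A: What happens here is an acyl transfer from an acyl pyridinium ion to an alcohol, with a carboxylate taking the proton. O9-C7 forms and H9-O3 forms, while C7-N4 breaks and O9-H9 breaks.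

B: What would one expect from the structures alone?

A: The forecaster pictured acetate and cation as a contact ion pair. It reasoned that the attraction within this pair would limit how low the barrier could go, mistakenly supposing that the charge would have to stay on the acetate while its basicity was used, when acetate in fact gives up that charge in taking the proton. It judged that the pyrrolidino group would make the cation less electrophilic and the leaving group somewhat worse. It argued that forming neutral products from an ion pair would be a strong driving force.

B: And the geometry at the transition state?

A: The forecaster reasoned that the addition to C7 would be the costly part. C7-N4 should then be stretched but unbroken at the saddle point. The forecaster argued that O9 would need substantial alkoxide character to attack. O9-H9 should be clearly lengthened at the saddle point.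

B: How long are these bonds at the saddle point?

A: The optimised structure has 1.97 Å for O9-C7 and 1.21 Å for H9-O3 and 1.53 Å for C7-N4 and 1.20 Å for O9-H9 at the saddle.

B: And the bonds that break, on the reactant side?

A: That side has C7-N4 at 1.48 Å at the path's reactant end and an O9-H9 distance of 1.01 Å in the path's first minimum. The blind guess of 1.65 Å for C7-N4 at the saddle proved 0.12 Å too long. On the bond to H9, the guess of 1.20 Å for O9-H9 proved right to the printed digit.

B: Understood. Bond orders are Wiberg's, from GFN2-xTB. What do they give at C7?

A: They give O9-C7 with a bond order of 0.32 in the transition state and C7-N4 with a bond order of 0.82.

B: And around H9?

A: Around H9 the structure has O9-H9 with a bond order of 0.40 and H9-O3 with a bond order of 0.42, and the acetate shows C2-O3 with a bond order of 1.33.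

B: How high is the barrier?

A: Geometries and energies are those of OrbMol v2 (a neural network potential). The potential approximates ωB97M-V with def2-TZVPD. Electronic energies were corrected by a small network trained on like steps at the potential's target DFT level. Counting starts at the path's first minimum, in gas-phase electronic energy; at the start of the path the molecules lie together as a single complex. The calculation arrives at a barrier of 5.4 kcal/mol. The blind forecast of 12.0 kcal/mol for the barrier came out 6.6 kcal/mol too high. The start is one located arrangement of the partners, in one conformer, which need not be the lowest.

B: And the products?

A: For the step as drawn, the calculation shows a reaction energy that comes to -12.7 kcal/mol from one end of the path to the other, with the products still together as one complex. The electronic energies contain no zero-point energy, while a hydrogen moves in this step. The path ends with the pyridine off the carbon, and a shallow adduct in between cannot be ruled out at the reference level.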